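Shown `C/[CH:2]=[CH:8]\[CH:5]=[O:6].CCO[CH:7]=[CH2:1]>>CCO[C@@H:7]1[O:6][CH:5]=[CH:8][C@H:2](C)[CH2:1]1`, the forecaster thought of O6 and C2 as the two ends of a four-atom unit. It thought of C1 and C7 as the two-atom partner. The step drawn here, read from left to right, is a hetero-Diels-Alder reaction of a heterodiene with an alkene. Partner A is `C/[CH:2]=[CH:8]\[CH:5]=[O:6]`, which bears C2, C5, O6 and C8, and partner B is `[CH2:1]=[CH:7]OCC`, which bears C1 and C7. O6 is the carbonyl oxygen of partner A and C2 carries its methyl group, while C7 of partner B carries the ethoxy group. C2-C1 and O6-C7 are the two bonds that form, and with them a six-membered ring closes in `CCO[C@H:7]1[CH2:1][C@@H:2](C)[CH:8]=[CH:5][O:6]1`. C8-C5 rises to a double bond, and C5-O6, C2-C8 and C1-C7 each drop to a single bond.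

The forecaster reasoned that the ether oxygen would push density onto C1 and that the carbonyl would pull it from C2. It concluded that C2-C1 would form far ahead of O6-C7. At the transition state C2-C1 should be a real forming bond, while O6 and C7 should still be only a contact. The forecaster argued that long forming bonds and a barely developed ring would mean an early transition state. The forecaster expected the methyl group on C2 to push the barrier up. It reasoned that the free-energy barrier would also carry the entropy penalty of bringing two molecules together at standard state.

The lengths of the two forming bonds come next. The optimised transition state has C2-C1 measuring 2.01 Å at the transition state. The forecast of 2.15 Å for C2-C1 came out 0.14 Å too long, which counts as a hit. For the carbon-oxygen bond the same structure has O6-C7 measuring 2.41 Å. The forecast of 2.60 Å for O6-C7 came out 0.19 Å too long. The finished ring carries C2-C1 measuring 1.54 Å at the product end of the path and O6-C7 measuring 1.43 Å.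

Next come the bonds themselves: by bond order is meant the Wiberg bond order in the IAO basis, by charge the IAO charge, at B3LYP-D3(BJ)/def2-SVP. The saddle point carries a bond order of 0.49 for C2-C1 at the transition state and a bond order of 0.17 for O6-C7. Within partner A the transition state shows a bond order of 1.38 for C8-C5, a bond order of 1.33 for C2-C8 and a bond order of 1.53 for C5-O6. In partner B stands a bond order of 1.41 for C1-C7. C2-C1 stands at 50% of its change in bond order, and O6-C7 stands at 18% of its change in bond order. The two forming bonds have made 34% of their change in bond order on average. The blind forecast that the transition state would be early holds: this is an early transition state. The path has a single stage.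

The remaining question is what the step costs in energy. For the energies, here the level is ωB97M-V/def2-TZVP//B3LYP-D3(BJ)/def2-SVP in the gas phase, energies are told in free energy (low modes after Grimme, 1 M) and a barrier is measured from the separated molecules, save where something else is named. Partner B brings the HOMO of partner B at -6.1 eV at B3LYP-D3(BJ)/def2-SVP, and partner A brings the LUMO of partner A at -1.9 eV at B3LYP-D3(BJ)/def2-SVP. The gap from the HOMO of partner B to the LUMO of partner A at B3LYP-D3(BJ)/def2-SVP, 4.2 eV, is smaller than the gap from the HOMO of partner A to the LUMO of partner B at B3LYP-D3(BJ)/def2-SVP, 7.7 eV. The cost of reshaping the two molecules appears in one comparison: the electronic distortion energy of partner B at B3LYP-D3(BJ)/def2-SVP in the gas phase, 10.8 kcal/mol, is smaller than that of partner A, 22.2 kcal/mol. Against that cost stands an electronic interaction energy of -19.3 kcal/mol between the two distorted partners at the transition state at B3LYP-D3(BJ)/def2-SVP in the gas phase. Between the two ends of the step lies a reaction energy that comes to -15.6 kcal/mol in free energy (low modes after Grimme, 1 M) between the separate, relaxed molecules of the two sides at ωB97M-V/def2-TZVP//B3LYP-D3(BJ)/def2-SVP in the gas phase. The saddle point carries a barrier of 13.8 kcal/mol in electronic energy above the separated molecules at B3LYP-D3(BJ)/def2-SVP in the gas phase. Last comes a barrier of 33.8 kcal/mol in free energy (low modes after Grimme, 1 M) above the separated molecules at ωB97M-V/def2-TZVP//B3LYP-D3(BJ)/def2-SVP in the gas phase. The blind forecast of 30.0 kcal/mol for the barrier in free energy (low modes after Grimme, 1 M) above the separated molecules at ωB97M-V/def2-TZVP//B3LYP-D3(BJ)/def2-SVP in the gas phase came out 3.8 kcal/mol too low.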